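`C/[N+:4]([CH2-:8])=[CH:2]/[C:5](C)=[O:7].Cl[C:3]#[CH:1]`

An acetyl group sits on C2 and a chlorine on C3, and these two carbons become neighbours in `C/[N+:4]([CH2-:8])=[CH:2]/[C:5](C)=[O:7].Cl[C:3]#[CH:1]>>C[N:4]1[CH2:8][CH:1]=[C:3](Cl)[C@@H:2]1[C:5](C)=[O:7]`. The step drawn here, read from left to right, is a 1,3-dipolar cycloaddition of an azomethine ylide to an alkyne.

The ylide is built on N4, which carries a methyl group and the methylene end C8 and is double-bonded to C2. N4 has a formal positive charge and C8 a formal negative charge, and C2 bears one hydrogen beside its acetyl group. The partner is chloroacetylene, in which C1 bears a hydrogen. Two bonds form, C2-C3 and C8-C1, one at each end of the ylide. The triple bond C3-C1 is a double bond in the product. The double bond from N4 to C2 is a single bond there, and the product carries no formal charges. C2 is a stereocentre in the product, holding hydrogen, the acetyl group, N4 and C3. The product has a five-membered ring containing one nitrogen.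

Nothing was optimised in a solvent model: the gas-phase geometries are kept, and the energy in such a model is computed on them as they are; barriers are told in electronic energy, at B3LYP-D3(BJ)/def2-SVP; as its zero a barrier has the separated molecules. For this step the calculation gives a barrier of 2.0 kcal/mol in the gas phase and of 3.2 kcal/mol in a conductor-like polarizable continuum model of toluene: a change of +1.2 kcal/mol. With 142 steps of this class counted, the barrier shifts by a median of +1.4 kcal/mol, in eight of ten steps by +1.0 kcal/mol to +1.7 kcal/mol; this step belongs to those counted and lies within that span. For a further step that belongs to this class, the barrier in the gas phase plus 1.4 kcal/mol serves as the estimate of the one in the conductor-like model of toluene; the margin on that is 0.4 kcal/mol, the farthest that the span runs from its median; the margin is as wide as the shift scatters in the class and says nothing of a model's accuracy. On the present step 2.0 kcal/mol plus 1.4 kcal/mol comes out at 3.4 kcal/mol; in the conductor-like model of toluene the calculation finds 3.2 kcal/mol, a distance of 0.2 kcal/mol, inside the margin; without the 1.4 kcal/mol of the rule the gap is 1.2 kcal/mol.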